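`CCC/[CH:3]=[CH:1]\[O:2][CH2:4][C:7]#[CH:5]`

The double bond of the reactant joins C3 and C1. C3 carries a propyl group, and C1 carries the ether oxygen O2, which stands cis to that propyl group across the double bond. O2 is bonded to the methylene carbon C4, and C4 sits next to the alkyne carbon C7, whose triple bond ends in the terminal carbon C5. As drawn, the step is `CCC/[CH:3]=[CH:1]\[O:2][CH2:4][C:7]#[CH:5]>>CCC[C@H:3]([CH:5]=[C:7]=[CH2:4])[CH:1]=[O:2]`.

The step drawn here, read from left to right, is a propargyl Claisen-type [3,3]-sigmatropic rearrangement to an allene.

C3-C5 forms and O2-C4 breaks. C1-O2 rises to a double bond, C3-C1 drops to a single bond, C4-C7 rises to a double bond and C7-C5 drops to a double bond. The reacting atoms C3, C1, O2, C4, C7 and C5 form a ring of six atoms at the transition state. In the drawn product C1 is an aldehyde carbon, C3 is a new stereocentre bearing the propyl group, and C5, C7 and C4 make up the allene.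

What would one expect from these structures alone? The forecaster reasoned that the shift should run through a single cyclic transition state, and it reasoned that the path should have one stage. The forecaster argued that the ether bond O2-C4 should be the weaker and more polarised one, and that it would change before C3-C5. The forecaster judged that the transition state would be central. The forecaster thought that the propyl group on C3 and the passage from alkyne to allene would raise the barrier.

Now the calculation. Barriers are counted from the minimum at the reactant end of the path; unless something else is named they are given in electronic energy, in the gas phase, at B3LYP-D3(BJ)/def2-SVP. By bond order is meant the Wiberg bond order in the IAO basis, by charge the IAO charge.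

The atoms to watch along the path are C3, C5, O2 and C4: 24% into the stretch of the path in which the bonds change, the electronic energy at B3LYP-D3(BJ)/def2-SVP in the gas phase stands at 23.3 kcal/mol above the minimum at the reactant end of the path; C3-C5 is 2.37 Å long (bond order 0.15), O2-C4 is 1.60 Å long (0.76).

Where does the transition state lie? The transition state comes at 40% of the stretch of the path in which the bonds change. The blind forecast that the transition state would be central does not hold: judged by how far the bond changes have come at the transition state, 38% on average (under 40% early, over 60% late), the transition state is early; the per cent of the stretch says where it lies on the way, which is another measure.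

How high is the barrier? The calculation gives a barrier in electronic energy above the minimum at the reactant end of the path at ωB97M-V/def2-TZVP//B3LYP-D3(BJ)/def2-SVP in the gas phase that comes to 31.5 kcal/mol. Beside it stands a barrier in electronic energy above the minimum at the reactant end of the path at B3LYP-D3(BJ)/def2-SVP in the gas phase that comes to 27.1 kcal/mol. The blind forecast of 28.0 kcal/mol for the barrier in electronic energy above the minimum at the reactant end of the path at B3LYP-D3(BJ)/def2-SVP in the gas phase came out 0.9 kcal/mol too high, which counts as a hit.

Do C3-C5 and O2-C4 change together or one after the other? C3-C5 reaches half of its change at 53% of the stretch of the path in which the bonds change, and O2-C4 reaches half of its change at 44% of that stretch. The blind forecast that O2-C4 would change before C3-C5 along the path has the numbers leaning in its favour: they put O2-C4 ahead, though not by enough on every measure for a firm call.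

What is the shape of the path as a whole? The forecast that the path would run in one stage holds: the path has a single stage.

Beyond the transition state, C3 and C5 and also O2 and C4 call for a second look: 97% into the stretch of the path in which the bonds change, the electronic energy at B3LYP-D3(BJ)/def2-SVP in the gas phase stands at 5.5 kcal/mol below the minimum at the reactant end of the path; C3-C5 is 1.59 Å long (bond order 0.91), O2-C4 is 2.38 Å long (0.04).

At 97% of that stretch the path is not yet at its end: the energy there lies 17.3 kcal/mol above the minimum at the product end of the path. The step has a reaction energy in electronic energy between the minima at the two ends of the path at B3LYP-D3(BJ)/def2-SVP in the gas phase that comes to -22.8 kcal/mol.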